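`CO[C@@H:2]1[C:4](=O)[CH:7]=[C:5]1N(C)C(C)=O`

The question is how high the barrier of the step below stands at each of five levels of theory, and how far the number shifts from one level to another.

The reactant is a four-membered ring with a ketone in it. C2 carries a methoxy group and one hydrogen, and it sits between the carbonyl carbon C4 and C5. C5 carries an amide nitrogen, which bears a methyl group and an acetyl group. C5 is double-bonded to C7, which carries one hydrogen and closes the ring to C4. The step as drawn is `CO[C@@H:2]1[C:4](=O)[CH:7]=[C:5]1N(C)C(C)=O>>CO/[CH:2]=[C:5](\N(C)C(C)=O)[CH:7]=[C:4]=O`. Reading across the arrow, C4-C2 breaks, C5-C2 rises to a double bond, C4-C7 rises to a double bond and C7-C5 drops to a single bond. The methoxy group stays on C2 and the amide nitrogen stays on C5. As drawn, from left to right, this step is an electrocyclic ring opening of a cyclobutenone to a vinylketene.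

The saddle point and the minima on both sides were optimised at B3LYP-D3(BJ)/def2-SVP. Every other level in this answer is a single point on those geometries. By how much does each single point shift the barrier? What is the barrier at each level? What does the reaction energy come to at each? Barriers are counted from the reactant at its lowest located minimum; unless something else is named they are given in electronic energy, in the gas phase, at B3LYP-D3(BJ)/def2-SVP.

The shifts come first, level by level. Going from B3LYP-D3(BJ)/def2-SVP to B3LYP/6-31G(d)//B3LYP-D3(BJ)/def2-SVP, in electronic energy in the gas phase, raises the barrier, counted from the reactant at its lowest located minimum, by 1.7 kcal/mol. The next two single points form a pair. Going from B3LYP-D3(BJ)/def2-SVP to M06-2X/6-311+G(d,p)//B3LYP-D3(BJ)/def2-SVP, in electronic energy in the gas phase, raises the barrier, counted from the reactant at its lowest located minimum, by 2.7 kcal/mol. Then comes the second member of the pair. Going from B3LYP-D3(BJ)/def2-SVP to M06-2X/def2-TZVP//B3LYP-D3(BJ)/def2-SVP, in electronic energy in the gas phase, raises the barrier, counted from the reactant at its lowest located minimum, by 2.9 kcal/mol. One single point remains. Going from B3LYP-D3(BJ)/def2-SVP to ωB97M-V/def2-TZVP//B3LYP-D3(BJ)/def2-SVP, in electronic energy in the gas phase, raises the barrier, counted from the reactant at its lowest located minimum, by 3.5 kcal/mol.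

Now the barriers themselves, in the order of the shifts, with the level of the geometry at the head. The step from `CO[C@@H]1C(=O)C=C1N(C)C(C)=O` passes its saddle point with a 23.0 kcal/mol barrier in electronic energy above the reactant at its lowest located minimum at B3LYP-D3(BJ)/def2-SVP in the gas phase. The first single point brings a 24.7 kcal/mol barrier in electronic energy above the reactant at its lowest located minimum at B3LYP/6-31G(d)//B3LYP-D3(BJ)/def2-SVP in the gas phase. The pair comes next, and its first member has a 25.7 kcal/mol barrier in electronic energy above the reactant at its lowest located minimum at M06-2X/6-311+G(d,p)//B3LYP-D3(BJ)/def2-SVP in the gas phase. Its second member shows a 25.9 kcal/mol barrier in electronic energy above the reactant at its lowest located minimum at M06-2X/def2-TZVP//B3LYP-D3(BJ)/def2-SVP in the gas phase. The last single point puts the step at a 26.6 kcal/mol barrier in electronic energy above the reactant at its lowest located minimum at ωB97M-V/def2-TZVP//B3LYP-D3(BJ)/def2-SVP in the gas phase.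

The reaction energies concern the two end points alone, the ring `CO[C@@H]1C(=O)C=C1N(C)C(C)=O` and the open chain `CO/C=C(/C=C=O)N(C)C(C)=O`. The level of the geometry has a reaction energy in electronic energy between the separate, relaxed molecules of the two sides at B3LYP-D3(BJ)/def2-SVP in the gas phase that comes to 4.2 kcal/mol. The first single point comes out with a reaction energy in electronic energy between the separate, relaxed molecules of the two sides at B3LYP/6-31G(d)//B3LYP-D3(BJ)/def2-SVP in the gas phase that comes to 6.0 kcal/mol. Within the pair, the first member gives a reaction energy in electronic energy between the separate, relaxed molecules of the two sides at M06-2X/6-311+G(d,p)//B3LYP-D3(BJ)/def2-SVP in the gas phase that comes to 4.8 kcal/mol. The second member gives a reaction energy in electronic energy between the separate, relaxed molecules of the two sides at M06-2X/def2-TZVP//B3LYP-D3(BJ)/def2-SVP in the gas phase that comes to 4.2 kcal/mol. The series closes with a reaction energy in electronic energy between the separate, relaxed molecules of the two sides at ωB97M-V/def2-TZVP//B3LYP-D3(BJ)/def2-SVP in the gas phase that comes to 5.6 kcal/mol.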